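The bond to be made in `C[C:6]#[N+:9][CH-:2][C:8](C(F)F)=[CH2:5]>>C[C:6]1=[N:9][CH:2]=[C:8](C(F)F)[CH2:5]1` is C6-C5, and none has to be broken. C2-C8 rises to a double bond and C8-C5 drops to a single bond. C6-N9 is drawn triple on the left and double on the right. The formal charges on C2 and N9 on the left are gone on the right. The product is a ring of five atoms.

As drawn, from left to right, this step is a 1,5-electrocyclisation of a C-vinyl nitrile ylide.

Two things stand open. How high is the saddle point between these two ends? And what becomes of that height as one kind of energy gives way to the next?

Start with the height itself. Barriers are counted from the reactant at its lowest located minimum; unless something else is named they are given in electronic energy, in the gas phase, at ωB97M-V/def2-TZVP//B3LYP-D3(BJ)/def2-SVP. For this step, the calculation finds a barrier in electronic energy above the reactant at its lowest located minimum at ωB97M-V/def2-TZVP//B3LYP-D3(BJ)/def2-SVP in the gas phase that comes to 10.2 kcal/mol.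

What does the vibration of the molecule bring in? Zero-point energy is the energy of vibration that a molecule keeps even in its lowest vibrational state. With this term included, the step shows a barrier in electronic energy with zero-point energy above the reactant at its lowest located minimum at ωB97M-V/def2-TZVP//B3LYP-D3(BJ)/def2-SVP in the gas phase that comes to 9.9 kcal/mol. Going from electronic energy to electronic energy with zero-point energy at B3LYP-D3(BJ)/def2-SVP in the gas phase moves the barrier, counted from the reactant at its lowest located minimum, by 0.3 kcal/mol, which counts as about the same.

Where does the enthalpy stand? The step carries a barrier in enthalpy above the reactant at its lowest located minimum at ωB97M-V/def2-TZVP//B3LYP-D3(BJ)/def2-SVP in the gas phase that comes to 9.3 kcal/mol. Going from electronic energy to enthalpy at B3LYP-D3(BJ)/def2-SVP in the gas phase moves the barrier, counted from the reactant at its lowest located minimum, by 0.9 kcal/mol, which counts as about the same.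

And the free energy, with every mode treated as harmonic? Here the step has a barrier in free energy (harmonic, 1 atm) above the reactant at its lowest located minimum at ωB97M-V/def2-TZVP//B3LYP-D3(BJ)/def2-SVP in the gas phase that comes to 10.9 kcal/mol. Going from electronic energy to free energy (harmonic, 1 atm) at B3LYP-D3(BJ)/def2-SVP in the gas phase moves the barrier, counted from the reactant at its lowest located minimum, by 0.7 kcal/mol, which counts as about the same.

What happens when the low modes are handled after Grimme? That treatment gives a barrier in free energy (low modes after Grimme, 1 atm) above the reactant at its lowest located minimum at ωB97M-V/def2-TZVP//B3LYP-D3(BJ)/def2-SVP in the gas phase that comes to 10.5 kcal/mol. Going from electronic energy to free energy (low modes after Grimme, 1 atm) at B3LYP-D3(BJ)/def2-SVP in the gas phase moves the barrier, counted from the reactant at its lowest located minimum, by 0.3 kcal/mol, which counts as about the same.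

One switch remains, the standard state. Under the other standard state, the harmonic treatment gives a barrier in free energy (harmonic, 1 M) above the reactant at its lowest located minimum at ωB97M-V/def2-TZVP//B3LYP-D3(BJ)/def2-SVP in the gas phase that comes to 10.9 kcal/mol. The treatment after Grimme gives a barrier in free energy (low modes after Grimme, 1 M) above the reactant at its lowest located minimum at ωB97M-V/def2-TZVP//B3LYP-D3(BJ)/def2-SVP in the gas phase that comes to 10.5 kcal/mol.

Where does the step lead? The step has a reaction energy of -50.4 kcal/mol in electronic energy between the minima at the two ends of the path at ωB97M-V/def2-TZVP//B3LYP-D3(BJ)/def2-SVP in the gas phase. It also has a reaction energy of -41.6 kcal/mol in electronic energy between the minima at the two ends of the path at B3LYP-D3(BJ)/def2-SVP in the gas phase.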